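What does this beta-lactone do in the step drawn, and what should I carry away from its barrier?

Let's read the groups at the reacting atoms straight off the drawing: `CC(=O)c1ccc([C@@:6]2(C(F)(F)F)[CH2:9][C:7](=O)[O:5]2)cc1>>CC(=O)c1ccc([C:6](C(F)(F)F)=[O:5])cc1.O=[C:7]=[CH2:9]`.

The step drawn here, read from left to right, is a [2+2] cycloreversion of a beta-lactone to a ketene and a carbonyl compound.

Take the left-hand molecule atom by atom. Its ring has four atoms, and going round it you meet O5, C7, C9 and C6, with C6 joined back to O5. C7 is the carbonyl carbon of the ring: it bears a doubly bonded oxygen outside the ring and has single bonds to O5 and C9. C9 is a methylene carbon, with two hydrogens and its two ring bonds. O5 is the ring oxygen, singly bonded to C6 and C7. C6 carries no hydrogen: its four bonds go to O5, C9, a trifluoromethyl group and a benzene ring, and it is drawn as a stereocentre. The benzene ring bears an acetyl group para to C6. That acetyl group lies outside the reacting atoms, and none of its bonds is on the list of changes.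

Now the changes themselves. Four bonds change. C9-C6 breaks and O5-C7 breaks, so the ring opens at two opposite edges and the molecule separates into two. O5 and C6 go to one product, C7 and C9 to the other. C6-O5 rises to a double bond, which makes a ketone: C6 now bears the doubly bonded O5, the trifluoromethyl group and the benzene ring. C9-C7 rises to a double bond, which makes ketene: C7 now bears its oxygen and C9, and C9 keeps its two hydrogens.

In this class one molecule passes through the saddle point; level, geometries and harmonic frequencies: B3LYP-D3(BJ)/def2-SVP, gas phase; both barriers count from the reactant at its lowest located minimum.

Zero-point energy is what a molecule's vibrations keep at absolute zero; a barrier takes in its change from starting point to saddle point.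

The barrier goes from 53.0 kcal/mol in electronic energy to 50.2 kcal/mol with zero-point energy: by -2.8 kcal/mol.

Over 166 counted reactions of the class: a median of -3.0 kcal/mol, -3.5 kcal/mol to -2.6 kcal/mol for four in five.

Among these reactions a correction of -3.0 kcal/mol brought the electronic barrier to the one with zero-point energy, within a margin of 0.5 kcal/mol, in at least four cases in five.

What the median correction gives here, 50.0 kcal/mol, misses the computed 50.2 kcal/mol by 0.2 kcal/mol: inside the margin.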